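`FC(F)(F)[C:9]([CH:4]=[CH2:3])=[CH2:8].C/[N:2]=[CH:1]/C1CC1`

What does exchanging the bromo group on C9 of the diene for a trifluoromethyl group do to the barrier and to the transition state of its ring closure with an imine?

The trifluoromethyl member is drawn as `FC(F)(F)[C:9]([CH:4]=[CH2:3])=[CH2:8].C/[N:2]=[CH:1]/C1CC1>>C[N:2]1[CH2:8][C:9](C(F)(F)F)=[CH:4][CH2:3][C@@H:1]1C1CC1`, and the bromo member has `[CH2:3]=[CH:4][C:9](=[CH2:8])Br` as its diene. The imine `C/[N:2]=[CH:1]/C1CC1` is common to both, with a methyl group on N2 and a cyclopropyl group on C1. C9 carries the varied group and is joined to C8 and C4. Two bonds form, C3-C1 and C8-N2, and a new ring of six atoms closes in the product. In the same step C4-C9 rises to a double bond, while C3-C4, C9-C8 and C1-N2 drop to single bonds. C9 itself forms no new bond. The varied group stands next to C8, and C3 lies two bonds from C9.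

The forecaster reasoned that N2 would be the more reactive end of the imine. It expected the trifluoromethyl group to lower the unoccupied diene orbital and to concentrate that orbital on C8. The forecaster thought that bromine would donate some lone-pair density into the diene and leave the orbital gap to the imine wider. The forecaster expected the trifluoromethyl member to have the lower barrier, and it guessed how wide the gap would be.

Unless something else is named, barriers are counted from the separated molecules and given in electronic energy, in the gas phase, at ωB97M-V/def2-TZVP//B3LYP-D3(BJ)/def2-SVP. The blind forecast that the trifluoromethyl member would have the lower barrier holds: the barrier in electronic energy above the separated molecules at ωB97M-V/def2-TZVP//B3LYP-D3(BJ)/def2-SVP in the gas phase for the bromo member, 23.6 kcal/mol, is higher than that for the trifluoromethyl member, 17.9 kcal/mol. Now the gap between the two members. The blind forecast of 2.5 kcal/mol for the gap by which the trifluoromethyl member would lie below the other, both barriers taken in electronic energy above the separated molecules at ωB97M-V/def2-TZVP//B3LYP-D3(BJ)/def2-SVP in the gas phase, came out 3.2 kcal/mol too small. In the calculation, the barrier in electronic energy above the separated molecules at ωB97M-V/def2-TZVP//B3LYP-D3(BJ)/def2-SVP in the gas phase of the trifluoromethyl member lies 5.7 kcal/mol below that of the bromo member.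

The next question concerns the two transition states. Bond orders are Wiberg bond orders in the IAO basis, at B3LYP-D3(BJ)/def2-SVP. The transition state is early in both members. The bond to ask about next is C8-N2, on the carbon beside C9. The two members are about the same in the mean share of their change in bond order that the two forming bonds have made and the share of its change in bond order that C8-N2 has made, all at the transition state. The other forming bond is C3-C1, at the far end of the diene. For this bond, the share of its change in bond order that C3-C1 has made at the transition state of the trifluoromethyl member, 12%, is smaller than that at the transition state of the bromo member, 18%. Within each member the two forming bonds can be set against each other: at the transition state of the bromo member, C8-N2 is further along than C3-C1, and at the transition state of the trifluoromethyl member, C8-N2 is further along than C3-C1. As for how evenly the two bonds change, the synchronicity at the transition state of the trifluoromethyl member, 0.35, is smaller than that at the transition state of the bromo member, 0.49.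

The step ends at the ring products, and the reaction energy in electronic energy between the separate, relaxed molecules of the two sides at ωB97M-V/def2-TZVP//B3LYP-D3(BJ)/def2-SVP in the gas phase for the bromo member, -34.0 kcal/mol, is higher than that for the trifluoromethyl member, -36.1 kcal/mol. For comparison, the barrier in electronic energy above the separated molecules at B3LYP-D3(BJ)/def2-SVP in the gas phase for the trifluoromethyl member, 11.7 kcal/mol, is lower than that for the bromo member, 17.0 kcal/mol.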